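The question is how high the barrier of the step `C=[C:1](C[C:6](N)=[C:5](N)N)[CH:9]=O>>C=[C:1]1C[C@@:6]1(N)[C:5](N)(N)[CH:9]=O` stands and what its transition state looks like.

The forecaster could see the drawn structures, the bonds that change, the level, the medium and the question; it could see no number of the calculation. In the reactant, C1 carries a methylene end, the formyl carbon C9 and a chain carbon that leads on to C6. C6 bears one amino group and is doubly bonded to C5, which bears two amino groups. In the product, C6-C1 closes a three-membered ring with that chain carbon, and the methylene end stays on C1. The formyl carbon is now bonded to C5, so C1-C9 breaks and C5-C9 forms in the same step, and C5-C6 drops to a single bond. C1, C9, C5 and C6 are the reacting atoms, and at the transition state they form a ring of four atoms.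

The forecaster reasoned that a small ring and a group transfer between carbons that are not neighbours would make a geometrically demanding transition state, with all three partial bonds stretched at once. It inferred the height of the barrier from that demand and from the lack of a proper pericyclic path. The forecaster thought the product would lose the conjugation of the amino-bearing double bond and would pay for its small ring, which should make the step uphill. It expected an uphill step to place the transition state toward the product end, closer in look to the product than to the reactant. The forecaster expected C1-C9 to have loosened at that point. It expected C6-C1 to be slightly longer than C1-C9, since a forming bond would still be on its way while the breaking one would already have loosened.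

Now to the height of the step. Unless something else is named, an energy here is an electronic energy at ωB97M-V/def2-TZVP on geometries from B3LYP-D3(BJ)/def2-SVP in the gas phase, and a barrier is counted from the minimum at the reactant end of the path. For this step the calculation gives a barrier in electronic energy above the minimum at the reactant end of the path at ωB97M-V/def2-TZVP//B3LYP-D3(BJ)/def2-SVP in the gas phase that comes to 55.1 kcal/mol. The blind forecast of 58.0 kcal/mol for the barrier in electronic energy above the minimum at the reactant end of the path at ωB97M-V/def2-TZVP//B3LYP-D3(BJ)/def2-SVP in the gas phase lies 2.9 kcal/mol over the calculated value. Across the whole step the computed profile holds a 22.8 kcal/mol reaction energy in electronic energy between the minima at the two ends of the path at ωB97M-V/def2-TZVP//B3LYP-D3(BJ)/def2-SVP in the gas phase.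

The geometries come next. The optimised structures show C1-C9 at 1.50 Å at the reactant end of the path and C1-C9 at 2.06 Å at the transition state. The forecast of 2.05 Å for C1-C9 is 0.01 Å shorter than the calculated value and counts as a hit. Of the new ring bond the path gives C6-C1 at 1.48 Å at the product end of the path and C6-C1 at 1.87 Å at the transition state. The forecast of 2.10 Å for C6-C1 is 0.23 Å longer than the calculated value. Set side by side, C1-C9 at the transition state, 2.06 Å, is longer than C6-C1, 1.87 Å. The forecast that C6-C1 would be slightly longer than C1-C9 does not hold. The formyl carbon's new bond completes the set, with C5-C9 at 1.57 Å at the transition state and C5-C9 at 1.53 Å at the product end of the path.

Charges and bond orders follow. By bond order is meant the Wiberg bond order in the IAO basis, by charge the IAO charge, at B3LYP-D3(BJ)/def2-SVP. The calculation places a charge of -0.03 e on C1 at the reactant end of the path and a charge of -0.10 e on C1 at the transition state. Its new ring partner carries a charge of 0.10 e on C6 at the reactant end of the path and a charge of 0.22 e on C6 at the transition state. The neighbour across the drawn double bond has a charge of 0.08 e on C5 at the reactant end of the path and a charge of 0.17 e on C5 at the transition state. The formyl carbon shows a charge of 0.25 e on C9 at the reactant end of the path and a charge of 0.18 e on C9 at the transition state.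

How far has each bond come? The bond order of C5-C9 at the transition state, 0.86, is larger than that of C6-C1, 0.41. The other two changing bonds show a bond order of 0.39 for C1-C9 at the transition state and a bond order of 0.94 for C5-C6. C5-C9 has made 93% of its change in bond order. C1-C9 has made 62% of its change in bond order, and C6-C1 has made 42% of its change in bond order. On average the three forming and breaking bonds stand at 66% of their change in bond order. At the transition state, C5-C9 is further along than C6-C1, and C5-C9 is further along than C1-C9 at the transition state. Along the path C5-C9 changes before C6-C1, and along the path C5-C9 changes before C1-C9. The path has a single stage, with a synchronicity of 0.79 at the transition state. As for its overall look, the blind forecast that the transition state would be late holds: the transition state is late.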